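What could the forecaster see, and what was hidden from it? It saw the two drawn structures, `C=C1[C-:2](N)[C:1](=[CH2:7])[N+:9]1(C)N` and `C=C([C:2](N)=[C:1]=[CH2:7])[N:9](C)N`, the list of bonds that change, and the method to be used. It saw no energy, no length and no bond order.

The drawing itself says this. The reactant is a ring of four atoms. N9 carries a formal positive charge, a methyl group and an amino group. C1 is joined to N9, to the exocyclic methylene C7 and to C2, which carries a formal negative charge and an amino group. In the product the ring is open, the formal charges are gone, and C2, C1 and C7 stand in a row of cumulated double bonds. N9-C1 breaks, and C1-C2 rises to a double bond.

What did the forecaster make of that? The forecaster reasoned that the electron pair of the breaking bond would fall onto nitrogen while the lone pair on the carbanion would slide toward C1. It reasoned that the cancelling of the two charges and the opening of the small ring should push the same way. The transition state was therefore expected to come early, with the breaking bond stretched only somewhat past its resting length. The forecaster thought that the amino group on the carbanion would make the lone pair a more eager donor, and that the amino group on nitrogen would help it leave. The one cost it pictured was that the lone pair would have to point along the breaking bond, and it judged that this should come cheaply. The barrier was accordingly expected to be low.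

How long is the bond to begin with, and how long at the saddle point? The calculation gives N9-C1 measuring 1.52 Å at the reactant end of the path and then N9-C1 measuring 1.78 Å at the transition state.

How far has the bond gone by another yardstick? A convention is needed here: the bond orders are of Wiberg's kind, in the IAO basis and the charges are IAO charges, at B3LYP-D3(BJ)/def2-SVP. The calculation gives N9-C1 with a bond order of 0.57 at the transition state, and N9-C1 stands at 35% of its change in bond order. Its neighbours show C1-C2 with a bond order of 1.41 and C1-C7 with a bond order of 1.68. As for the course of events, along the path the bonds change in one stage.

How high is the climb? That needs a second convention: what follows is electronic energy at ωB97M-V/def2-TZVP on geometries from B3LYP-D3(BJ)/def2-SVP in the gas phase wherever nothing else is named, with each barrier counted from the minimum at the reactant end of the path. The calculation gives a barrier of 11.6 kcal/mol in electronic energy above the minimum at the reactant end of the path at ωB97M-V/def2-TZVP//B3LYP-D3(BJ)/def2-SVP in the gas phase. For the whole step it gives a reaction energy of -21.2 kcal/mol in electronic energy between the minima at the two ends of the path at ωB97M-V/def2-TZVP//B3LYP-D3(BJ)/def2-SVP in the gas phase.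

Now the verdicts, item by item. On the height: the blind forecast of 9.0 kcal/mol for the barrier in electronic energy above the minimum at the reactant end of the path at ωB97M-V/def2-TZVP//B3LYP-D3(BJ)/def2-SVP in the gas phase came out 2.6 kcal/mol too low. On the length of the breaking bond: the blind forecast of 1.95 Å for N9-C1 at the transition state came out 0.17 Å too long. On the place of the saddle point along the path: the blind forecast that the transition state would be early holds: the transition state is early.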